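Let us start at the board with what the drawing gives us: `C[O:3][C:9]Cl.O=[N+]([O-])c1ccc([SiH3:6])cc1>>C[O:3][C@@H:9](Cl)[SiH2:6]c1ccc([N+](=O)[O-])cc1`. On the left, `C[O:3][C:9]Cl` has a carbon, C9, with two neighbours as drawn: a chlorine and the oxygen O3, and O3 in turn carries a methyl group. C9 bears no hydrogen here. The partner, `O=[N+]([O-])c1ccc([SiH3:6])cc1`, is a benzene ring with two groups para to each other: a nitro group, with its formal charges on nitrogen and on one oxygen, and a silyl group. The silicon Si6 sits directly on the ring and carries three hydrogens, and we mark one of them as H6. On the right, in `C[O:3][C@@H:9](Cl)[SiH2:6]c1ccc([N+](=O)[O-])cc1`, C9 has four substituents: O3, the chlorine, Si6 and the former H6. Si6 keeps the ring and two hydrogens, and the nitro group stands where it stood on the left, at the opposite corner of the ring.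

Reading the two sides against each other, we count the bonds that change. C9-Si6 forms, C9-H6 forms, and Si6-H6 breaks: two bonds form and one breaks. In the drawing H6 stands on Si6 on the left and on C9 on the right.

As drawn, from left to right, this step is an insertion of a singlet carbene into the Si-H bond of a hydrosilane.

Now we walk along the path from the left-hand side, and we fix our terms for that walk. Energies are given in electronic energy at B3LYP-D3(BJ)/def2-SVP in the gas phase and a barrier is counted from the complex of the two partners, unless something else is named. Likewise, charges are IAO charges and bond orders are Wiberg bond orders in the IAO basis.

We keep our eyes on C9, Si6 and H6, and we read off the three distances between them: 3% into the stretch of the path in which the bonds change, the electronic energy at B3LYP-D3(BJ)/def2-SVP in the gas phase stands at 4.7 kcal/mol above the complex of the two partners; C9-Si6 is 2.84 Å long (bond order 0.09), C9-H6 is 2.53 Å long (0.02), Si6-H6 is 1.49 Å long (0.92).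

Where along the path does the transition state for C9, Si6 and H6 lie? The transition state lies at 75% of the stretch of the path in which the bonds change.

How high is the transition state that joins C9 to Si6 and H6? The climb comes out as a barrier of 11.9 kcal/mol at B3LYP-D3(BJ)/def2-SVP in the gas phase, in electronic energy, above the complex of the two partners, and the second level of theory gives a barrier of 11.2 kcal/mol at ωB97M-V/def2-TZVP//B3LYP-D3(BJ)/def2-SVP in the gas phase, in electronic energy, above the complex of the two partners.

How far have C9-Si6, C9-H6 and Si6-H6 come at that saddle point? Early or late is judged here by the bond orders: on average the three forming and breaking bonds have come 46% of their way at the transition state (early under 40%, late over 60%), which makes it central; the place on the way, in per cent of the stretch, is a second measure. The path has a single stage.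

We go on along the path and look once again at C9, Si6 and H6: 99% into the stretch of the path in which the bonds change, the electronic energy at B3LYP-D3(BJ)/def2-SVP in the gas phase stands at 20.0 kcal/mol below the complex of the two partners; C9-Si6 is 1.92 Å long (bond order 0.81), C9-H6 is 1.14 Å long (0.88), Si6-H6 is 2.02 Å long (0.05).

At 99% of that stretch the path is not yet at its end: the energy there lies 34.9 kcal/mol above the minimum at the product end of the path. The step comes with a -54.9 kcal/mol reaction energy at B3LYP-D3(BJ)/def2-SVP in the gas phase, in electronic energy, between the minima at the two ends of the path.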